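`O=c1o[cH:3][cH:4][cH:9][cH:5]1.C1CC1[CH:2]=[CH2:6]>>O=C1O[C@@H:3]2[CH:4]=[CH:9][C@H:5]1[C@@H:2](C1CC1)[CH2:6]2`

`O=c1o[cH:3][cH:4][cH:9][cH:5]1.N#Cc1ccc([CH:2]=[CH2:6])cc1>>N#Cc1ccc([C@@H:2]2[C@H:5]3C(=O)O[C@H:3]([CH:4]=[CH:9]3)[CH2:6]2)cc1`

Each of the two reactions drawn here, read from left to right, is a Diels-Alder reaction of a 2-pyrone with an alkene.

The single change between the two structures lies on alkene carbon C2: the cyclopropyl member carries a cyclopropyl group there, and the 4-cyanophenyl member carries a 4-cyanophenyl group. The cyclopropyl group is a three-membered carbon ring, attached through one of its ring carbons. The 4-cyanophenyl group is a benzene ring attached through one ring carbon, with its cyano group in the para position, further off from the reacting atoms. The other alkene carbon, C6, is an unsubstituted methylene end in both members. The partner of each alkene is the same pyrone, a six-membered unsaturated lactone. In it, C3 is the ring carbon bonded to the ring oxygen, C5 is the ring carbon bonded to the carbonyl carbon, and C4 and C9 link these two. In both members, C5-C2 forms and C3-C6 forms, and no bond breaks as drawn. C4-C3 drops to a single bond, C5-C9 drops to a single bond, C9-C4 rises to a double bond, and C2-C6 drops to a single bond. The varied group therefore stands directly on C2, an atom that gains a bond. Each product is a bridged bicyclic lactone with bridgeheads C3 and C5. Three bridges join these atoms: the ring oxygen with the carbonyl carbon, the alkene carbons C4 and C9, and the saturated carbons C2 and C6.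

At 1.0 kcal/mol or less a gap counts as too close to call; both levels use one set of geometries, optimised at B3LYP-D3(BJ)/def2-SVP; both members' barriers are counted from the separated molecules; the numbers compared are electronic energies in the gas phase.

The barriers at B3LYP-D3(BJ)/def2-SVP are 16.4 kcal/mol for the cyclopropyl member and 13.6 kcal/mol for the 4-cyanophenyl member: the 4-cyanophenyl member has the lower barrier, by 2.8 kcal/mol.

At ωB97M-V/def2-TZVP, the cyclopropyl member has a barrier of 20.4 kcal/mol and the 4-cyanophenyl member one of 18.3 kcal/mol; between the two lies a gap of 2.1 kcal/mol, the 4-cyanophenyl member being the lower.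

Going from B3LYP-D3(BJ)/def2-SVP to ωB97M-V/def2-TZVP, the barrier of the cyclopropyl member moves by +4.0 kcal/mol, that of the 4-cyanophenyl member by +4.7 kcal/mol; with its sign, as the 4-cyanophenyl member's barrier less the cyclopropyl member's, the gap reads -2.8 kcal/mol and then -2.1 kcal/mol: a move of 0.7 kcal/mol.

With 178 pairs of 125 reactions of this class counted, the sizes of the moves have these medians: 4.4 kcal/mol for a barrier, 0.5 kcal/mol for a gap; for eight of ten gaps the move is 1.1 kcal/mol or less; of the 128 pairs whose gap is called at B3LYP-D3(BJ)/def2-SVP, the order at ωB97M-V/def2-TZVP is the same in 114, the reverse in 1 and too close to call in 13; this pair is one of those counted.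

Turning to a further pair of the class, the gap at ωB97M-V/def2-TZVP is estimated as the gap at B3LYP-D3(BJ)/def2-SVP, plus or minus 1.1 kcal/mol in eight cases of ten; against a gap's 0.5 kcal/mol, a barrier's own median move is 4.4 kcal/mol: twice as much or more; how true either level is lies outside these numbers.

Worked on this pair: a move of 0.7 kcal/mol, within the allowance of 1.1 kcal/mol; the order of the two holds, with the 4-cyanophenyl member the lower at B3LYP-D3(BJ)/def2-SVP as at ωB97M-V/def2-TZVP.

How often such an estimate holds was counted on some computed cases of the class; for further cases it may hold less often.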